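In the step `N[c:9]1[cH:5][n:6][cH:1][nH:3]1>>[H]/[N:3]=[C:9](\N)[CH:5]1[N:6]=[CH:1]1`, which bonds change, and how does its barrier compare between two kinds of calculation?

One bond has to be made, C1-C5, and one has to be broken, N3-C1. A class means here the same pattern of bonds that form, break or change their order, between the same elements; its members are steps of two public data sets, computed anew.

The reactant `N[c:9]1[cH:5][n:6][cH:1][nH:3]1` is an aminoimidazole: a five-membered ring of three carbons and two nitrogens, running C9, C5, N6, C1, N3 and back to C9. C9 carries the amino group, which takes part in none of the bonds that change. C5 and C1 each bear one hydrogen, N3 bears one hydrogen, and N6 bears none. C1 stands between the two ring nitrogens, and C5 stands between C9 and N6. C1 and C5 are therefore not bonded in the reactant; each is bonded to N6, so the new bond C1-C5 closes across that nitrogen. Written with localised double bonds, the ring has one double bond between C9 and C5 and another between C1 and N6. N3-C1 breaks, and the five-membered ring opens at the nitrogen that bears hydrogen. C9-C5 drops to a single bond, and N3-C9 rises to a double bond. No hydrogen changes its atom between the two drawn structures.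

The product `[H]/[N:3]=[C:9](\N)[CH:5]1[CH:1]=[N:6]1` is an azirine: its new three-membered ring holds C1, C5 and N6, with N6 doubly bonded to C1. C5 now bears its hydrogen and an open amidine group, in which C9 carries the amino group and N3 is an imine nitrogen with its hydrogen.

Barriers from the minimum at the reactant end of the path, in electronic energy, in the gas phase, on geometries optimised at B3LYP-D3(BJ)/def2-SVP. At M06-2X/def2-TZVP this step's barrier is 93.7 kcal/mol, at ωB97M-V/def2-TZVP 93.3 kcal/mol: a move by -0.4 kcal/mol. In its class, 52 steps computed alike, the same change comes to -1.0 kcal/mol in the median and to between -1.5 kcal/mol and -0.6 kcal/mol in eight of ten: this step lies over the upper end of that span. Add the class's median to a barrier at M06-2X/def2-TZVP: in eight of ten or more of these steps the sum lay within 0.5 kcal/mol of the barrier at ωB97M-V/def2-TZVP; on a next step of the class allow for as much. For this step the sum did not come within the allowance: 92.7 kcal/mol, 0.6 kcal/mol from its barrier at ωB97M-V/def2-TZVP; without the median added the miss is 0.4 kcal/mol; this step is one of the 52 steps counted.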